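How high is the barrier of this step? Leave that question open for a moment and begin with the drawing.

`[Rh+:5]<-1<-2<-3<-4([N:1](C(=O)c5c6cccccc-6c[cH:6]5)OC)(<-[c]5([c]1([c]2(C)[c-]3([c]54C)C)C)C)[O:3]C(C)=[O:4]>>[Rh+:5]<-1<-2<-3<-45(<-[O:3]=C(C)[OH:4])([c:6]6cc7cccccc-7c6C([N:1]5OC)=O)<-[c]5([c-]1([c]2([c]4(C)[c]35C)C)C)C`

Both energies and geometries were obtained with a neural network potential, OrbMol v2.

What sits on the metal? The ligands of Rh5 at the start include pentamethylcyclopentadienyl and acetate. Look also at N1, the amide nitrogen, which is attached to Rh5 and carries a methoxy group. Its carbonyl carbon leads you to an azulene core, and there you find C6, the ring carbon next to the one bearing that carbonyl. H6 sits on C6. Now return to the acetate: O3 is attached to the metal, and O4 is the carbonyl oxygen of the same group, attached to carbon alone. The whole is neutral, as the charges drawn on the metal and on its ring cancel.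

Which atoms move? In the drawing Rh5-C6 and H6-O4 form while C6-H6 breaks. What happens here is a carbon-hydrogen cleavage at rhodium in which a bound carboxylate takes the hydrogen. At the end of the drawing, acetic acid remains on the metal through O3, and a new ring runs through Rh5, N1, the carbonyl carbon, its neighbour on the azulene and C6.

The drawing gives you connections, and it leaves the shape open. Your walk passes through the starting form, the top of the barrier and the final form, with a question at each turn.

How far must the metal reach for its new carbon? At the start C6 is within reach of Rh5, a contact that is not drawn. Rh5-C6 goes from 2.55 Å through 2.16 Å at the top of the barrier to 2.03 Å.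

How does the hydrogen cross from carbon to oxygen? In the starting form C6-H6 is 1.09 Å, at the top of the barrier 1.36 Å. H6-O4 is 1.31 Å at the top of the barrier and 0.99 Å in the final form. At the top of the barrier the angle C6-H6-O4 comes to 165°.

Does the acetate keep its hold on the metal during the transfer? Rh5-O3 reads 2.12 Å at the top of the barrier, against 2.08 Å in the starting form and 2.20 Å in the final form.

And is the new ring already in place at the top of the barrier? The angle N1-Rh5-C6 is 77° at the top of the barrier and 78° in the final form. The angle O3-Rh5-C6 measures 102° at the top of the barrier.

With the shape in hand, turn to the energies. OrbMol v2 was fitted to ωB97M-V/def2-TZVPD; a small network trained at this level on similar steps corrected the electronic energies. Zero-point energy is missing from the electronic energies, and a hydrogen moves in this step. Barriers start from the first minimum, in gas-phase electronic energy.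

Now you can answer the opening question: the step has an activation barrier of 13.6 kcal/mol. The barrier comes from one starting conformer.

And where does the walk end? The end lies at 0.3 kcal/mol against the start, which counts as level. The start is the form with one arm of the carboxylate free, and the cost of reaching it from the chelate is left out.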